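Which bonds change in this step, and how high is its barrier? In `C/[N:2]=[N+:6](\C)[N-:1]c1cccc(F)c1.FC(F)(F)[C:9]#[CH:5]>>C[N:2]1[N:6](C)[N:1](c2cccc(F)c2)[C:9](C(F)(F)F)=[CH:5]1`, a methyl group sits on N2, a second methyl group sits on N6, and a phenyl ring with a fluorine at a meta position sits on N1; on the other partner, the trifluoromethyl group sits on C9 and a hydrogen sits on C5. The step drawn here, read from left to right, is a 1,3-dipolar cycloaddition of an azimine to an alkyne.

The azimine `C/[N:2]=[N+:6](\C)[N-:1]c1cccc(F)c1` holds a chain of three nitrogens, N2, N6 and N1. Its formal charges stand on two of them, plus on N6 and minus on N1. N2-N6 is drawn as a double bond, and N6-N1 is drawn as a single bond. N6 stands in the middle of the chain and takes no new bond, and its methyl group stays on it. N2 and N1 are the two ends of the chain, and these are the nitrogens that bond to carbon.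

The alkyne `[CH:5]#[C:9]C(F)(F)F` offers C5 and C9, joined by a triple bond. Two bonds form. N2-C5 joins the nitrogen with the methyl group to the carbon with the hydrogen. N1-C9 joins the nitrogen with the aryl ring to the carbon with the trifluoromethyl group. In the same step N2-N6 drops to a single bond, and C5-C9 drops to a double bond. At the saddle point N1, N2, N6, C5 and C9 form a ring of five atoms.

The product `CN1C=C(C(F)(F)F)N(c2cccc(F)c2)N1C` has a new five-membered ring of three nitrogens and two carbons, and as drawn it carries no formal charges: each ring nitrogen now has three single bonds.

Gas phase, electronic energies, barriers from the separated molecules; the geometries come from B3LYP-D3(BJ)/def2-SVP. 10.3 kcal/mol at M06-2X/def2-TZVP, 8.9 kcal/mol at ωB97M-V/def2-TZVP: this step's barrier moves by -1.4 kcal/mol between the two. The 255 steps of its class computed alike show -0.9 kcal/mol in the median for that change, eight of ten between -1.7 kcal/mol and -0.2 kcal/mol: this step lies inside that span. In eight of ten or more of these steps the class's median, added to the barrier at M06-2X/def2-TZVP, gave the barrier at ωB97M-V/def2-TZVP to within 0.8 kcal/mol: on a next step of the class computed alike allow for that much. On this step itself 10.3 kcal/mol with the median added gives 9.4 kcal/mol, 0.5 kcal/mol from the 8.9 kcal/mol at ωB97M-V/def2-TZVP: within that allowance.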